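`CN(C)[C:7]([S:8][CH2:6][CH:3]=[CH2:9])=[CH2:2]`

Two bonds define this step: C2-C9 forms and S8-C6 breaks. In the starting material `CN(C)[C:7]([S:8][CH2:6][CH:3]=[CH2:9])=[CH2:2]`, S8 links C7, which carries the dimethylamino group and the methylene end C2, to the allyl chain made of C6, C3 and C9. In `CN(C)[C:7](=[S:8])[CH2:2][CH2:9][CH:3]=[CH2:6]` the allyl chain is attached through C9 to C2, and S8 remains on C7 alone. The other four changes can be read from the drawn structures. C7-S8 rises to a double bond, and C6-C3 rises to a double bond. C2-C7 drops to a single bond, and C3-C9 drops to a single bond. At the saddle point the reacting atoms form a ring of six atoms, in the boat shape.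

What does it cost to reach this saddle point, and how does the answer depend on the level at which the energy is evaluated? A convention is needed at this point: the level is B3LYP-D3(BJ)/def2-SVP in the gas phase and the energies are given in electronic energy, unless something else is named; a barrier is counted from the reactant at its lowest located minimum. The saddle point and the minima on both sides were optimised at that level, and every other level enters as a single point on those structures. The geometry's own level yields a barrier of 18.4 kcal/mol in electronic energy above the reactant at its lowest located minimum at B3LYP-D3(BJ)/def2-SVP in the gas phase. The accompanying quantity is a reaction energy in electronic energy between the separate, relaxed molecules of the two sides at B3LYP-D3(BJ)/def2-SVP in the gas phase that comes to -20.0 kcal/mol.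

The remaining three levels are taken in the order of their basis sets. With the basis set of the optimisation retained, the calculation finds a barrier of 24.6 kcal/mol in electronic energy above the reactant at its lowest located minimum at ωB97X-D/def2-SVP//B3LYP-D3(BJ)/def2-SVP in the gas phase. Against the geometry's own level, in electronic energy in the gas phase, the change from B3LYP-D3(BJ)/def2-SVP to ωB97X-D/def2-SVP//B3LYP-D3(BJ)/def2-SVP raises the barrier, counted from the reactant at its lowest located minimum, by 6.2 kcal/mol. For the two sides of the step this level has a reaction energy in electronic energy between the separate, relaxed molecules of the two sides at ωB97X-D/def2-SVP//B3LYP-D3(BJ)/def2-SVP in the gas phase that comes to -22.1 kcal/mol.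

Next comes a barrier of 25.1 kcal/mol in electronic energy above the reactant at its lowest located minimum at ωB97X-D/6-311+G(d,p)//B3LYP-D3(BJ)/def2-SVP in the gas phase. In electronic energy in the gas phase, the change from B3LYP-D3(BJ)/def2-SVP to ωB97X-D/6-311+G(d,p)//B3LYP-D3(BJ)/def2-SVP raises the barrier, counted from the reactant at its lowest located minimum, by 6.6 kcal/mol. Beside it stands a reaction energy in electronic energy between the separate, relaxed molecules of the two sides at ωB97X-D/6-311+G(d,p)//B3LYP-D3(BJ)/def2-SVP in the gas phase that comes to -20.7 kcal/mol.

The final entry is a barrier of 26.2 kcal/mol in electronic energy above the reactant at its lowest located minimum at ωB97X-D/def2-TZVP//B3LYP-D3(BJ)/def2-SVP in the gas phase. It is paired with a reaction energy in electronic energy between the separate, relaxed molecules of the two sides at ωB97X-D/def2-TZVP//B3LYP-D3(BJ)/def2-SVP in the gas phase that comes to -19.1 kcal/mol. In electronic energy in the gas phase, the change from B3LYP-D3(BJ)/def2-SVP to ωB97X-D/def2-TZVP//B3LYP-D3(BJ)/def2-SVP raises the barrier, counted from the reactant at its lowest located minimum, by 7.8 kcal/mol.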